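What barrier does the step `N[CH:1]=[C:3]=[O:6].N[NH:2][CH:7]=O>>N[CH:1]([C:3](=[O:6])[NH:2]N)[CH:7]=O` have at each of three levels of theory, and what does a change of level do to it?

C1-C7 and N2-C3 have to form, N2-C7 has to break, and C1-C3 drops to a single bond. The structures show what this means for the atoms. In the first molecule, C1 carries an amino group and is doubly bonded to C3, which is doubly bonded to O6. In the second molecule, N2 carries an amino group and the formyl carbon C7. In the product, C1 holds the amino group and the formyl carbon, and C3 is bonded to C1, O6 and N2. So the formyl carbon passes from N2 to C1, and N2 ends up on C3. At the saddle point, C1, C3, N2 and C7 form a ring of four atoms, and O6 lies outside it.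

The saddle point and the minima on both sides were optimised at B3LYP-D3(BJ)/def2-SVP, and the other two levels are single points on those geometries. Two questions are open. What does each of these single points do to the barrier of this step? How high does the barrier stand at each level?

What follows is electronic energy at B3LYP-D3(BJ)/def2-SVP in the gas phase wherever nothing else is named, with each barrier counted from the separated molecules. Taking the single points in turn, going from B3LYP-D3(BJ)/def2-SVP to B3LYP/def2-SVP//B3LYP-D3(BJ)/def2-SVP, in electronic energy in the gas phase, raises the barrier, counted from the separated molecules, by 6.3 kcal/mol. For the remaining single point, going from B3LYP-D3(BJ)/def2-SVP to M06-2X/def2-TZVP//B3LYP-D3(BJ)/def2-SVP, in electronic energy in the gas phase, raises the barrier, counted from the separated molecules, by 3.9 kcal/mol.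

Now the barriers themselves, beginning with the level of the geometry. The calculation assigns this step a 16.6 kcal/mol barrier in electronic energy above the separated molecules at B3LYP-D3(BJ)/def2-SVP in the gas phase. The first single point yields a 22.9 kcal/mol barrier in electronic energy above the separated molecules at B3LYP/def2-SVP//B3LYP-D3(BJ)/def2-SVP in the gas phase. The second single point yields a 20.5 kcal/mol barrier in electronic energy above the separated molecules at M06-2X/def2-TZVP//B3LYP-D3(BJ)/def2-SVP in the gas phase.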